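Which bonds have to be made and broken, and between which atoms? Read them from the drawing: `Fc1ccccc1[C:8]#[N+:3][S-:6].CO[C:2]#[CH:4]>>CO[c:2]1[c:8](-c2ccccc2F)[n:3][s:6][cH:4]1`. The step drawn here, read from left to right, is a 1,3-dipolar cycloaddition of a nitrile sulfide to an alkyne. Two bonds have to be made, C8-C2 and S6-C4, and none has to be broken. What are the two molecules? One is a chain of three atoms: C8 is triply bonded to N3, which carries the formal positive charge, and N3 is singly bonded to S6, which carries the formal negative charge. C8 bears a phenyl ring with a fluorine on the ring carbon next to the one attached to C8. The other molecule has a triple bond between C2 and C4, with a methoxy group on C2 and a hydrogen on C4. Which end meets which? C8 joins C2, the carbon with the methoxy group, and S6 joins C4, the carbon with the hydrogen. The product is a neutral five-membered ring of S6, N3, C8, C2 and C4. C8-N3 and C2-C4, each triple in the reactants, are ring bonds there.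

Barriers are heights above the separated molecules; barriers are told in electronic energy, at B3LYP-D3(BJ)/def2-SVP; the structures are the gas-phase ones throughout, and a solvent model is laid on them in single-point calculations. The barrier of this step is 7.9 kcal/mol in the gas phase, 9.3 kcal/mol in a conductor-like polarizable continuum model of toluene; the shift with the change of medium is +1.4 kcal/mol. Taking the 413 counted steps of the class together, eight of ten shifts lie from +1.0 kcal/mol to +2.0 kcal/mol, around a median of +1.3 kcal/mol; this step belongs to those counted and lies within that span. With a further step of the class in view, add 1.3 kcal/mol to its barrier in the gas phase to estimate the one in the conductor-like model of toluene, the margin being 0.7 kcal/mol, the span's greatest distance from the median; such a margin leaves the continuum model's own error aside; the margin of this class is larger than half of its median shift (0.7 kcal/mol against 1.3 kcal/mol): in eight of ten counted steps the barrier shifts the same way, by +1.0 kcal/mol at one end and +2.0 kcal/mol at the other. This step's barrier by the rule is 7.9 kcal/mol plus 1.3 kcal/mol, which is 9.2 kcal/mol; the barrier computed in the conductor-like model of toluene is 9.3 kcal/mol, so that 0.1 kcal/mol lies between the two, inside the margin; with nothing added the gap would be 1.4 kcal/mol.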